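`C[C:2]1=[C:1](c2ccccc2Cl)[CH2:3][C:9](=[O:5])[CH2:8]1>>C[C:2]([C:1](c1ccccc1Cl)=[CH2:3])=[CH2:8].[C-:9]#[O+:5]`

`C[C:2]1=[C:1](c2ncco2)[CH2:3][C:9](=[O:5])[CH2:8]1>>C[C:2]([C:1](c1ncco1)=[CH2:3])=[CH2:8].[C-:9]#[O+:5]`

Read from left to right, both reactions drawn here are of one class: each is a cheletropic loss of carbon monoxide from a cyclic ketone to a diene.

The 2-chlorophenyl member and the oxazol-2-yl member share one core: a five-membered carbon ring of C1, C2, C8, C9 and C3, in which C9 is the ketone carbon, double-bonded to O5, and C1 and C2 are joined by the ring's carbon-carbon double bond. C2 carries a methyl group. C3 and C8 are the two methylene carbons flanking C9. In both reactions two bonds break, C3-C9 and C8-C9, and this releases C9 and O5 from the ring as carbon monoxide; no bond forms between atoms that were apart. In the four-carbon chain that stays behind, C3-C1 rises to a double bond, C2-C8 rises to a double bond, and C1-C2 drops to a single bond. C9-O5 rises to a triple bond. The one change between the members is the group on C1. In the 2-chlorophenyl member it is a benzene ring with chlorine on the carbon next to the point of attachment; in the oxazol-2-yl member it is a five-membered ring of one oxygen, one nitrogen and three carbons, attached through the carbon between oxygen and nitrogen. C1 is an atom whose bonds change, it is bonded to C3, one end of a breaking bond, and it stands two bonds from C9. Each diene product keeps the group on C1 and the methyl group on C2, and carbon monoxide leaves beside it.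

Electronic energy and the level B3LYP-D3(BJ)/def2-SVP apply to every barrier here; both media use one set of geometries, optimised in the gas phase; gaps of 1.0 kcal/mol or less are left uncalled; the zero of both barriers is the reactant at its lowest located minimum.

In the gas phase the calculation gives 55.4 kcal/mol for the 2-chlorophenyl member and 56.8 kcal/mol for the oxazol-2-yl member; the 2-chlorophenyl member's is the lower by 1.4 kcal/mol.

In a conductor-like polarizable continuum model of toluene one finds a barrier of 56.6 kcal/mol for the 2-chlorophenyl member and of 58.2 kcal/mol for the oxazol-2-yl member; the gap is 1.6 kcal/mol, and the lower barrier is the 2-chlorophenyl member's.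

The barriers move by +1.2 kcal/mol for the 2-chlorophenyl member and by +1.4 kcal/mol for the oxazol-2-yl member between the gas phase and the conductor-like model of toluene; the oxazol-2-yl member's barrier less the 2-chlorophenyl member's makes a gap of +1.4 kcal/mol before the change and of +1.6 kcal/mol after, a move of 0.2 kcal/mol.

Across 320 counted pairs of 264 reactions in this class, a gap moves by 0.1 kcal/mol in the median where a barrier moves by 1.1 kcal/mol (sizes alone), and by 0.3 kcal/mol or less in eight pairs of ten; the order that is called in the gas phase, in 131 pairs, stands in the conductor-like model of toluene in 122, is turned round in none and is too close to call in 9; the count takes in this pair too.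

With a further pair of the class in view, carry the gap over from the gas phase to the conductor-like model of toluene unchanged and allow 0.3 kcal/mol, which covers eight cases of ten; a barrier by itself moves by 1.1 kcal/mol in the median, at least twice as far as a gap (0.1 kcal/mol); how true the continuum model is lies outside these numbers.

Here the gap moves by 0.2 kcal/mol, which is within the allowance of 0.3 kcal/mol; the 2-chlorophenyl member has the lower barrier in the gas phase and in the conductor-like model of toluene alike: the order holds.

How often such an estimate holds was counted on some computed cases of the class; for further cases it may hold less often.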